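Let us begin with what sits on the reacting atoms, reading straight from the drawing. Here is the diene, `C1C[C:5](=[CH2:7])[C:4]1=[CH2:3]`. Its two methylene ends, C3 and C7, carry nothing but hydrogen. C3 hangs on C4 and C7 hangs on C5, and C4 and C5 are neighbours in a four-membered ring. Now take the other molecule, `COC(=O)C[CH:2]=[O:6]`. You are looking at an aldehyde: C2 carries the carbonyl oxygen O6 and one hydrogen, and beside C2 stands a methylene carbon that leads on to a methyl ester group. The ester group is therefore one atom removed from the reacting carbon.

What do these two molecules do to each other? Put the drawn reaction in front of you: `C1C[C:5](=[CH2:7])[C:4]1=[CH2:3].COC(=O)C[CH:2]=[O:6]>>COC(=O)C[C@H:2]1[CH2:3][C:4]2=[C:5](CC2)[CH2:7][O:6]1`. Two bonds form. C3-C2 closes one side of a new ring and C7-O6 closes the other. That new ring holds six atoms: C2, C3, C4, C5, C7 and O6. Now count off the rest. C4-C5 rises to a double bond. C3-C4 drops to a single bond. C5-C7 drops to a single bond. C2-O6 drops to a single bond. The four-membered ring stays in place, fused to the new ring.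

So where is the fork? Both paths make the same bonds, and they go by two names, endo and exo. Keep your eye on C2, which bears the arm with the ester group. The endo path leads to `COC(=O)C[C@H:2]1[CH2:3][C:4]2=[C:5](CC2)[CH2:7][O:6]1` and the exo path leads to `COC(=O)C[C@@H:2]1[CH2:3][C:4]2=[C:5](CC2)[CH2:7][O:6]1`. The two drawings are mirror images, but the configuration drawn at C2 is arbitrary: each path gives both enantiomers.

What would you guess from the structures alone? The forecaster reasoned that the saturated methylene would insulate C2 from the ester group. It thought that the ester group could reach the diene only by folding back, at a cost in conformational freedom for a small attraction. The forecaster argued that the exo arrangement would carry a mild cost of its own near the terminal hydrogens. It judged that the four-membered ring would discriminate little between the two approaches. The forecaster expected that these small opposing effects should leave the two barriers about the same.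

For the energies, unless something else is named, barriers are counted from the separated molecules and given in electronic energy, in the gas phase, at ωB97M-V/def2-TZVP//B3LYP-D3(BJ)/def2-SVP. The blind forecast that the two barriers would come out about the same holds: the barrier in electronic energy above the separated molecules at ωB97M-V/def2-TZVP//B3LYP-D3(BJ)/def2-SVP in the gas phase on the exo path, 23.4 kcal/mol, and that on the endo path, 22.6 kcal/mol, are about the same.

How wide is the gap between the two paths? The barrier in electronic energy above the separated molecules at ωB97M-V/def2-TZVP//B3LYP-D3(BJ)/def2-SVP in the gas phase of the endo path and that of the exo path lie 0.8 kcal/mol apart, which counts as about the same. Can you name one path for this pair? The endo path and the exo path lie too close to name a winner.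

What about the products at the end of each path? The exo path comes to a reaction energy of -24.7 kcal/mol in electronic energy between the separate, relaxed molecules of the two sides at ωB97M-V/def2-TZVP//B3LYP-D3(BJ)/def2-SVP in the gas phase on the exo path. The endo path comes to a reaction energy of -24.7 kcal/mol in electronic energy between the separate, relaxed molecules of the two sides at ωB97M-V/def2-TZVP//B3LYP-D3(BJ)/def2-SVP in the gas phase on the endo path. The reaction energy in electronic energy between the separate, relaxed molecules of the two sides at ωB97M-V/def2-TZVP//B3LYP-D3(BJ)/def2-SVP in the gas phase on the exo path, -24.7 kcal/mol, and that on the endo path, -24.7 kcal/mol, are about the same.

Now look inside the transition states. In each, the reacting atoms form a ring of six atoms, endo on one path and exo on the other. In what follows, by bond order is meant the Wiberg bond order in the IAO basis, at B3LYP-D3(BJ)/def2-SVP. Where on the path does each saddle point stand? The transition state is central in both paths. Do the forming bonds differ from one path to the other? The two paths are about the same in the mean share of their change in bond order that the two forming bonds have made, the share of its change in bond order that C3-C2 has made, the share of its change in bond order that C7-O6 has made and the synchronicity, all at the transition state.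

And within one path? Take the endo saddle point and set its two forming bonds side by side. At the endo transition state, C3-C2 is further along than C7-O6.

One last look goes to the energies at the level of the geometries themselves. The exo path has a barrier of 16.7 kcal/mol in electronic energy above the separated molecules at B3LYP-D3(BJ)/def2-SVP in the gas phase on the exo path. The endo path has a barrier of 16.3 kcal/mol in electronic energy above the separated molecules at B3LYP-D3(BJ)/def2-SVP in the gas phase on the endo path. The barrier in electronic energy above the separated molecules at B3LYP-D3(BJ)/def2-SVP in the gas phase on the exo path, 16.7 kcal/mol, and that on the endo path, 16.3 kcal/mol, are about the same.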